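`CC(C)[C:8](C)=[C:1]=O.FC(F)C[CH:6]=[O:3]`

Note to self, one ketene and one aldehyde. On C8, the end carbon of the ketene `CC(C)[C:8](C)=[C:1]=O`, sit a methyl group and an isopropyl group, whose branching carbon is bonded straight to C8 and carries two further methyl groups. C8 is double-bonded to C1, and C1 has nothing on it beyond the ketene oxygen. The aldehyde is `FC(F)C[CH:6]=[O:3]`: C6 carries one hydrogen and is double-bonded to O3. Next to C6 stands a methylene group, and beyond that methylene lies a carbon with two fluorine atoms and one hydrogen. Two bonds form between the molecules: C8-C6 closes between the end carbon of the ketene and the aldehyde carbon, and C1-O3 closes between the middle carbon of the ketene and the aldehyde oxygen. In the same step C8-C1 drops to a single bond, and C6-O3 drops to a single bond. The product `CC(C)[C@:8]1(C)[C:1](=O)[O:3][C@H:6]1CC(F)F` has a new four-membered ring. C8 now has four carbon neighbours, C1 carries two oxygens, and C6 is bonded to both C8 and O3.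

As drawn, this reaction is a [2+2] cycloaddition of a ketene with a carbonyl compound to a beta-lactone; a card (the numbers of one class's reactions, counted together) of that class is counted over 43 such reactions that we have computed ourselves; these reactions all pair dichloroketene, or a ketene with a methyl group and a further group on its end carbon, with an aliphatic aldehyde. The setting: electronic energy, ωB97M-V/def2-TZVP//B3LYP-D3(BJ)/def2-SVP, the gas phase; a barrier is measured from the separated molecules. The card's barriers: median 20.5 kcal/mol; eight in ten from 14.8 kcal/mol to 26.1 kcal/mol. How far the median of the others carries as an estimate, the members show: left out in turn and given it, they are missed by 3.4 kcal/mol on the mean; for 37% of them it lies within two kcal/mol. The other members' median gives this reaction 20.3 kcal/mol. Calculated, this reaction's barrier is 23.8 kcal/mol. Among the card's barriers this one lies inside the span that holds eight of ten. The estimate stands 3.5 kcal/mol too low, which is about as large as the 3.4 kcal/mol that the card errs by on the mean. At the saddle point, in eight of ten of the card's reactions C8-C6 measures between 2.11 Å and 2.60 Å; the card's estimate is 2.39 Å, the calculated length 2.18 Å; in eight of ten of the card's reactions C1-O3 measures between 1.58 Å and 2.08 Å; the card's estimate is 1.86 Å, the calculated length 1.97 Å.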